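`c1ccc(C[S@@:9]([CH2:6][CH:7]=[CH2:8])=[O:5])cc1>>c1ccc(C[S:9][O:5][CH2:8][CH:7]=[CH2:6])cc1`

`CC[S@@:9]([CH2:6][CH:7]=[CH2:8])=[O:5]>>CC[S:9][O:5][CH2:8][CH:7]=[CH2:6]`

The two reactions drawn here belong to one class: read from left to right, each is a [2,3]-sigmatropic rearrangement of an allylic sulfoxide or selenoxide (the Mislow-Evans type).

The one thing that differs between the two drawings is the group on sulfur S9: a benzyl group in the benzyl member, an ethyl group in the ethyl member. Everything else is the same allyl sulfoxide. S9 carries oxygen O5 through a double bond and the three-carbon allyl chain through C6, with C7 and C8 making up the alkene at the end of the chain. The sulfur is drawn as a stereocentre in both starting materials. In both reactions the new bond is C8-O5, and C6-S9 breaks. C7-C6 rises to a double bond, while C8-C7 and S9-O5 each drop to a single bond. The reacting atoms S9, O5, C8, C7 and C6 form a ring of five atoms at the transition state. The varied group stays outside that ring, but it sits directly on S9, an atom that loses a bond. Its methylene carbon is attached to S9 in both members, and that attachment is drawn unchanged. In the benzyl member this methylene carries a benzene ring, in the ethyl member a methyl. The products are open-chain: S9 holds O5 and the varied group, and O5 holds the allyl chain through C8, with the terminal alkene at C7-C6.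

Gaps of 1.0 kcal/mol or less are left uncalled; the numbers compared are barriers at B3LYP-D3(BJ)/def2-SVP in the gas phase; either member's barrier starts from the reactant at its lowest located minimum; the geometries come from B3LYP-D3(BJ)/def2-SVP for both kinds of energy, the harmonic frequencies from the same level; a free energy here means 298.15 K and an ideal gas at 1 atm for every molecule.

The benzyl member's barrier stands at 15.0 kcal/mol and the ethyl member's at 13.6 kcal/mol in electronic energy; the ethyl member's is the lower by 1.4 kcal/mol.

For the benzyl member the barrier in free energy is 14.7 kcal/mol, for the ethyl member it is 13.9 kcal/mol; with 0.8 kcal/mol between the two, the barriers are too close to call.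

Going from electronic energy to free energy, the barrier of the benzyl member moves by -0.3 kcal/mol, that of the ethyl member by +0.3 kcal/mol; taken as the ethyl member's barrier less the benzyl member's, the gap is -1.4 kcal/mol in electronic energy and -0.8 kcal/mol in free energy, a move of 0.6 kcal/mol.

With 155 pairs of 130 reactions of this class counted, the median size of a barrier's move is 0.3 kcal/mol, that of a gap's move 0.4 kcal/mol; 1.0 kcal/mol or less is the move of eight gaps in ten; where the gap is called in electronic energy, in 99 pairs, the order holds in free energy in 86, turns in none and is too close to call in 13; this pair is one of those counted.

When a further pair of the class is taken up, carry the gap over from electronic energy to free energy unchanged and allow 1.0 kcal/mol, which covers eight cases of ten; the barriers themselves move no further in this class: 0.3 kcal/mol in the median against 0.4 kcal/mol; none of these numbers says how accurate the harmonic treatment is.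

This pair's own move of the gap, 0.6 kcal/mol, lies within the 1.0 kcal/mol that covers eight cases of ten; the ethyl member has the lower barrier in electronic energy; in free energy the two are too close to call.

How often such an estimate holds was counted on some computed cases of the class; for further cases it may hold less often.

With the geometries unchanged, a better level, ωB97M-V/def2-TZVP, gives electronic barriers of 27.1 kcal/mol for the benzyl member and 26.6 kcal/mol for the ethyl member.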